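Question: for the loss of dihydrogen from `C[C@H]1C[C@H]1CC=O`, what would one forecast for the barrier and the transition state from the structures alone, what does the calculation give, and how does each guess come out?

The forecaster's first thought was that this should be a cyclic elimination of dihydrogen across the three-membered ring. The drawn structures set the frame. In `O=C[CH2:8][C@@H:2]1C[C@@H:6]1[CH3:7]` the methyl carbon C7 sits on ring carbon C6, and the methylene carbon C8, which also carries the aldehyde group, sits on ring carbon C2. C7-H7 breaks, C8-H8 breaks and the ring bond C6-C2 breaks, while H7-H8 forms. The products are `[CH2:7]=[CH:6]C/[CH:2]=[CH:8]\C=O` and `[H][H]`. C7-C6 rises to a double bond, and C2-C8 rises to a double bond next to the carbonyl group. The atoms H7, C7, C6, C2, C8 and H8 make up a ring of six.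

On the barrier, the forecaster reasoned that stretching two carbon-hydrogen bonds while the new bond between the hydrogens is still weak should be costly. It reasoned that the opening of the small ring should give some of that cost back. The forecaster thought that the two substituents held cis on the ring should let the cyclic array be reached without much distortion. It expected further help from the aldehyde group, since the developing double bond at C8 would become conjugated with the carbonyl group. The forecaster assumed that the hydrogen on C8 would already be weakened by that neighbour. The methyl group was thought to be the harder source of hydrogen. The forecaster concluded that the barrier should lie above ordinary pericyclic values but below that of an unassisted loss of dihydrogen.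

On the look of the saddle point, the forecaster assumed that the overall change would be roughly thermoneutral. It therefore expected a transition state about midway along the path. The ring bond should then be clearly stretched, and the bond between the two hydrogens should already be forming at a length somewhat beyond its final value.

Now the calculation, geometry before energy. According to it, the path has a single stage. The starting structure has C6-C2 at 1.51 Å at the reactant end of the path, C7-H7 at 1.10 Å and C8-H8 at 1.11 Å. At the saddle point the calculation gives 0.94 Å for H7-H8 and 1.50 Å for C7-H7 and 2.02 Å for C6-C2 and 1.61 Å for C8-H8 at the transition state. In the free dihydrogen it gives H7-H8 at 0.76 Å at the product end of the path.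

How far has each bond changed? A word on definitions: the bond orders are of Wiberg's kind, in the IAO basis and the charges are IAO charges, at B3LYP-D3(BJ)/def2-SVP. The calculation finds that on average the four forming and breaking bonds stand at 60% of their change in bond order at the transition state. For the whole cyclic array it gives a synchronicity of 0.95 at the transition state. The two carbon-carbon bonds that become double show a bond order of 1.47 for C7-C6 at the transition state and a bond order of 1.43 for C2-C8. The two departing hydrogens carry a charge of 0.04 e on H7 and a charge of 0.03 e on H8.

The energies need their convention: what follows is electronic energy at ωB97M-V/def2-TZVP on geometries from B3LYP-D3(BJ)/def2-SVP in the gas phase wherever nothing else is named, with each barrier counted from the minimum at the reactant end of the path. The calculation gives a barrier of 65.8 kcal/mol in electronic energy above the minimum at the reactant end of the path at ωB97M-V/def2-TZVP//B3LYP-D3(BJ)/def2-SVP in the gas phase. For the overall change it gives a reaction energy of 30.3 kcal/mol in electronic energy between the minima at the two ends of the path at ωB97M-V/def2-TZVP//B3LYP-D3(BJ)/def2-SVP in the gas phase. At this level, the reaction is more uphill than the roughly thermoneutral change that the forecaster assumed.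

The verdicts go guess by guess. On the climb: the blind forecast of 43.0 kcal/mol for the barrier in electronic energy above the minimum at the reactant end of the path at ωB97M-V/def2-TZVP//B3LYP-D3(BJ)/def2-SVP in the gas phase came out 22.8 kcal/mol too low. On where the saddle point lies: the blind forecast that the transition state would be central holds: the transition state is central. On the new bond between the hydrogens: the blind forecast of 1.05 Å for H7-H8 at the transition state came out 0.11 Å too long, which counts as a hit. On the ring bond: the forecast of 2.05 Å for C6-C2 came out 0.03 Å too long, which counts as a hit.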